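How high is the barrier of the step `CCC[C:5](CCC)=[O+:6][O-:4].C[OH:9]>>CCC[C:5](CCC)([O:6][OH:4])[O:9]C`, and what does its transition state look like?

The forecaster saw the structures of both sides, the bonds that change, the level and the medium. It saw no energy, no length and no charge from the calculation. As drawn, from left to right, this step is a gas-phase addition of the O-H bond of a single water or alcohol molecule across a carbonyl oxide. Partner A is `CCC[C:5](CCC)=[O+:6][O-:4]`, which bears O4, C5 and O6, and partner B is `C[OH:9]`, which bears H9 and O9. In partner A, C5 carries two propyl groups and a double bond to O6, and O6 carries the terminal O4. The drawing puts a formal positive charge on O6 and a formal negative charge on O4. In partner B, O9 carries a methyl group and H9. On the product side C5 holds O6 and O9, and the former H9 stands on O4. C5-O9 and O4-H9 form and O9-H9 breaks, while C5-O6 drops to a single bond.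

From these structures one would expect O4 to be strongly basic and C5 to be electrophilic. The forecaster reasoned that O9 would bond to C5 while H9 was handed over to O4 in one concerted cyclic movement. The forecaster argued that the alcohol would need no real nucleophilic strength because the carbonyl oxide should already be highly polarized. It reasoned that the two propyl groups should stabilise the carbonyl oxide and raise the barrier somewhat. The forecaster thought that an alcohol would give up its proton more readily than water and would be the better nucleophile. The forecaster guessed a single value for the barrier above the separated molecules. The forecaster reasoned that forming two new sigma bonds from a weak pi system should be strongly exothermic. It concluded that the transition state would resemble the reactants and be early. It expected O9-H9 to be only slightly stretched and the new O4-H9 contact to be still long.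

Now to the calculation. The level is ωB97M-V/def2-TZVP//B3LYP-D3(BJ)/def2-SVP in the gas phase and the energies are given in electronic energy, unless something else is named; a barrier is counted from the separated molecules. The calculation gives a 7.7 kcal/mol barrier in electronic energy above the complex of the two partners at ωB97M-V/def2-TZVP//B3LYP-D3(BJ)/def2-SVP in the gas phase. For the same saddle point there is also a -4.8 kcal/mol barrier in electronic energy above the separated molecules at ωB97M-V/def2-TZVP//B3LYP-D3(BJ)/def2-SVP in the gas phase, and the blind forecast of 4.0 kcal/mol for the barrier in electronic energy above the separated molecules at ωB97M-V/def2-TZVP//B3LYP-D3(BJ)/def2-SVP in the gas phase was 8.8 kcal/mol too high. The minus sign means that the saddle point lies below the separated molecules, which first bind to a complex 12.5 kcal/mol below them.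

What does it cost to bring the partners into that geometry? The electronic distortion energy of partner B at B3LYP-D3(BJ)/def2-SVP in the gas phase, 7.9 kcal/mol, is smaller than that of partner A, 18.0 kcal/mol. Opposite these costs stands an electronic interaction energy of -34.5 kcal/mol between the two distorted partners at the transition state at B3LYP-D3(BJ)/def2-SVP in the gas phase. Turning to the frontier orbitals, the gap from the HOMO of partner A to the LUMO of partner B at B3LYP-D3(BJ)/def2-SVP, 7.3 eV, is larger than the gap from the HOMO of partner B to the LUMO of partner A at B3LYP-D3(BJ)/def2-SVP, 5.7 eV.

Next comes the geometry along the path, and the path runs in one stage. The bond that breaks starts from an O9-H9 distance of 0.99 Å at the reactant end of the path. The optimised structure then has an O9-H9 distance of 1.10 Å at the transition state, and the forecast of 1.05 Å for O9-H9 was 0.05 Å too short, which counts as a hit. The bond that forms to H9 reaches an O4-H9 distance of 0.98 Å at the product end of the path. The saddle point holds an O4-H9 distance of 1.41 Å at the transition state, and the forecast of 1.45 Å for O4-H9 was 0.04 Å too long, which counts as a hit. The bond from O9 to C5 stands at a C5-O9 distance of 2.05 Å, on its way to a C5-O9 distance of 1.42 Å at the product end of the path.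

For the electrons, the charges are IAO charges and the bond orders are of Wiberg's kind, in the IAO basis, at B3LYP-D3(BJ)/def2-SVP. The saddle point shows a C5-O9 bond order of 0.31 at the transition state, an O4-H9 bond order of 0.31 and an O9-H9 bond order of 0.57. The bond from C5 to O6 shows a C5-O6 bond order of 1.34. Between the partners, partner A has taken up 0.03 e of charge at the transition state, and partner B has given up 0.03 e of charge at the transition state.

How far has each bond come? C5-O9 has made 32% of its change in bond order at the transition state, O4-H9 has made 26% of its change in bond order, and O9-H9 has made 24% of its change in bond order. On average the three forming and breaking bonds stand at 27% of their change in bond order, and the blind forecast that the transition state would be early holds: the saddle point is early.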